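In `C[C@:1]1([CH:6]=O)[CH:9]=[CH:2][CH:7]=[C:8]1c1ccc([N+](=O)[O-])cc1>>C[C:1]1=[C:8](c2ccc([N+](=O)[O-])cc2)[CH:7]=[CH:2][C@@H:9]1[CH:6]=O`, the bond to be made is C6-C9 and the bond to be broken is C6-C1. The step drawn here, read from left to right, is a [1,5]-sigmatropic shift of an acyl group around a cyclopentadiene ring. The reactant is a substituted cyclopentadiene whose five-membered ring runs C1, C9, C2, C7, C8 and back to C1. C1 is the one saturated ring carbon: it carries a methyl group and a formyl group, whose carbon is C6, and with its two ring bonds, to C9 and to C8, it is a stereocentre. The two double bonds of the ring are C9-C2 and C7-C8, joined through the single bond C2-C7. C9, C2 and C7 each carry one hydrogen. C8 carries a phenyl ring with a nitro group para to the ring bond, so this aryl group stands on one ring neighbour of C1, and C9, the atom that receives the formyl group, is the other neighbour. C6 is an aldehyde carbon on both sides of the arrow, with its oxygen and its hydrogen unchanged. The methyl group stays on C1 and the aryl group stays on C8. In the same step, C1-C8 rises to a double bond, C2-C7 rises to a double bond, C9-C2 drops to a single bond, and C7-C8 drops to a single bond. In the product `C[C:1]1=[C:8](c2ccc([N+](=O)[O-])cc2)[CH:7]=[CH:2][C@@H:9]1[CH:6]=O` the saturated ring carbon is C9, a new stereocentre that bears the formyl group and one hydrogen, and the new double bond C1-C8 carries four substituents, among them the methyl group and the aryl group. The geometries come from B3LYP-D3(BJ)/def2-SVP; the barriers, electronic energies in the gas phase, count from the reactant at its lowest located minimum. The barrier of this step: 15.3 kcal/mol at B3LYP-D3(BJ)/def2-SVP; 14.9 kcal/mol at B3LYP-D3(BJ)/def2-TZVP; the move, -0.4 kcal/mol. That move has a median of +0.3 kcal/mol in its class (60 steps computed alike) and runs from -0.4 kcal/mol to +1.1 kcal/mol in eight of ten: this step lies at the lower edge of that span. Between B3LYP-D3(BJ)/def2-SVP and B3LYP-D3(BJ)/def2-TZVP the class's median move is small, +0.3 kcal/mol: on a next step of this class computed alike it is the allowance that counts: 0.8 kcal/mol around the barrier at B3LYP-D3(BJ)/def2-SVP with the median added, as in eight of ten or more of these steps. For this step the sum is 15.6 kcal/mol and the barrier at B3LYP-D3(BJ)/def2-TZVP 14.9 kcal/mol: 0.7 kcal/mol apart, within the allowance.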